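Look at what is drawn: `COC[CH2:9][OH:7].FC[CH:1]=[O:8]>>COC[CH:9]=[O:7].FC[CH2:1][OH:8]`. On the left, C9 carries the hydroxyl oxygen O7 and the hydrogen H9, and its neighbouring carbon bears a methoxy group. O7 in turn carries H7. In the partner, C1 is double-bonded to O8, and its neighbouring carbon bears a fluorine.

As drawn, from left to right, this step is an uncatalysed transfer of two hydrogens from an alcohol to a carbonyl group.

Which bonds have to change? H9-C9 breaks and H9-C1 forms, while O7-H7 breaks and H7-O8 forms. C9-O7 rises to a double bond, and C1-O8 drops to a single bond.

What would you expect for the height of the barrier? The forecaster reasoned that H7 and H9 would have to move at once. It reasoned that H9-C9 would have to break with no base or Lewis acid to polarise the partners. It expected the fluorine to make C1 a somewhat better hydride acceptor.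

And the energy of the whole exchange? The forecaster thought an alcohol turning into an aldehyde and an aldehyde turning into an alcohol should nearly balance. It reasoned that fluorine would destabilise the neighbouring carbonyl more than the methoxymethyl group would. It reasoned that the alcohol would tolerate the fluorine better. It expected the products to lie below the reactants.

Now to the calculation. Unless the sentence names something else, read every energy as electronic energy at ωB97M-V/def2-TZVP on geometries from B3LYP-D3(BJ)/def2-SVP in the gas phase and every barrier as measured from the separated molecules.

The calculation puts the saddle point at a barrier of 30.1 kcal/mol above the separated molecules, in electronic energy at ωB97M-V/def2-TZVP//B3LYP-D3(BJ)/def2-SVP in the gas phase. On the height of the climb, the blind forecast of 37.0 kcal/mol for the barrier in electronic energy above the separated molecules at ωB97M-V/def2-TZVP//B3LYP-D3(BJ)/def2-SVP in the gas phase turned out 6.9 kcal/mol too high.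

From where do you count, though: from the separated molecules, or from the complex that they form? The same saddle point carries a barrier of 32.6 kcal/mol above the complex of the two partners, in electronic energy at ωB97M-V/def2-TZVP//B3LYP-D3(BJ)/def2-SVP in the gas phase.

Now move to the level that supplied the geometries. Counted from the complex of the two partners the barrier in electronic energy at B3LYP-D3(BJ)/def2-SVP in the gas phase is 6.6 kcal/mol higher than counted from the separated molecules. Keep basis-set superposition in mind: with a double-zeta basis, partners that sit close use each other's basis functions, so the complex and the saddle point both come out a few kcal/mol too low relative to the separated molecules.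

What happens if you keep the structures and change the method? With the saddle point and the minima on both sides kept as optimised at B3LYP-D3(BJ)/def2-SVP, the barrier in electronic energy above the separated molecules in the gas phase comes to 20.3 kcal/mol at B3LYP-D3(BJ)/def2-SVP, 26.2 kcal/mol at B3LYP-D3(BJ)/def2-TZVP, 29.4 kcal/mol at M06-2X/6-311+G(d,p), 27.2 kcal/mol at M06-2X/6-31G(d) and 30.1 kcal/mol at ωB97M-V/def2-TZVP.

Take the basis set alone to begin with. From B3LYP-D3(BJ)/def2-SVP to B3LYP-D3(BJ)/def2-TZVP//B3LYP-D3(BJ)/def2-SVP the barrier, counted from the separated molecules, rises by 5.9 kcal/mol; both barriers are in electronic energy in the gas phase.

Two further shifts belong to the other functional. From B3LYP-D3(BJ)/def2-SVP to M06-2X/6-31G(d)//B3LYP-D3(BJ)/def2-SVP the barrier, counted from the separated molecules, rises by 6.9 kcal/mol; both barriers are in electronic energy in the gas phase. From B3LYP-D3(BJ)/def2-SVP to M06-2X/6-311+G(d,p)//B3LYP-D3(BJ)/def2-SVP the barrier, counted from the separated molecules, rises by 9.1 kcal/mol; both barriers are in electronic energy in the gas phase.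

What about a continuum around the molecules? Acetonitrile comes up with two models. Going from the gas phase to a conductor-like polarizable continuum model of acetonitrile at B3LYP-D3(BJ)/def2-SVP, in electronic energy, raises the barrier, counted from the separated molecules, by 1.4 kcal/mol. Going from the gas phase to the SMD (solvation model based on density) continuum model of acetonitrile at B3LYP-D3(BJ)/def2-SVP, in electronic energy, moves the barrier, counted from the separated molecules, by 0.7 kcal/mol: the two values count as about the same.

Toluene gets the same two treatments. Going from the gas phase to a conductor-like polarizable continuum model of toluene at B3LYP-D3(BJ)/def2-SVP, in electronic energy, moves the barrier, counted from the separated molecules, by 0.8 kcal/mol: the two values count as about the same. Going from the gas phase to the SMD (solvation model based on density) continuum model of toluene at B3LYP-D3(BJ)/def2-SVP, in electronic energy, moves the barrier, counted from the separated molecules, by 0.6 kcal/mol: the two values count as about the same.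

Where does the step lead? The calculation shows a 1.0 kcal/mol reaction energy between the minima at the two ends of the path, in electronic energy at ωB97M-V/def2-TZVP//B3LYP-D3(BJ)/def2-SVP in the gas phase. The path has a 1.3 kcal/mol reaction energy between the minima at the two ends of the path, in electronic energy at B3LYP-D3(BJ)/def2-SVP in the gas phase. The step has a -0.1 kcal/mol reaction energy between the separate, relaxed molecules of the two sides, in electronic energy at ωB97M-V/def2-TZVP//B3LYP-D3(BJ)/def2-SVP in the gas phase. The blind forecast of -3.0 kcal/mol for the reaction energy in electronic energy between the separate, relaxed molecules of the two sides at ωB97M-V/def2-TZVP//B3LYP-D3(BJ)/def2-SVP in the gas phase turned out 2.9 kcal/mol too low.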